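`COc1ccccc1CC[S@H+:9][SiH2-:6]`

Two bonds have to change on this board: Si6-H9 has to form, and S9-H9 has to break. We write the whole step out, left to right: `COc1ccccc1CC[S@H+:9][SiH2-:6]>>COc1ccccc1CC[S:9][SiH3:6]`.

The step drawn here, read from left to right, is a shift of a hydrogen from sulfur to silicon in the Lewis adduct of a silylene with a single thiol molecule, the second half of the insertion into the S-H bond, computed in the gas phase.

Let us read the left side slowly. S9 carries three neighbours: H9, Si6 and a two-carbon chain. That chain runs to a benzene ring, and the ring bears a methoxy group on the carbon next door to the chain. S9 is drawn with a positive formal charge and Si6 with a negative one, and Si6 holds two hydrogens besides its bond to S9. Now the right side. S9 has two neighbours, Si6 and the chain, and Si6 holds three hydrogens, one of them the former H9. Both formal charges have gone from the drawing. The chain, the ring and the methoxy group are drawn alike on both sides, and so is the single line between Si6 and S9. H9 is the atom that moves in the drawing: it has to pass from S9 to Si6.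

We now fix what our numbers mean. For the energies, what follows is electronic energy at B3LYP-D3(BJ)/def2-SVP in the gas phase, with each barrier counted from the minimum at the reactant end of the path, wherever nothing else is named. For the atoms and bonds, charges are IAO charges and bond orders are Wiberg bond orders in the IAO basis.

We keep our eyes on H9 and its two partners, S9 and Si6. How long are Si6-H9 and S9-H9 partway through the stretch in which the bonds change, and how much energy has the system taken up there? 51% of the way along the stretch of the path in which the bonds change, the electronic energy at B3LYP-D3(BJ)/def2-SVP in the gas phase lies 14.9 kcal/mol above the minimum at the reactant end of the path; Si6-H9 measures 1.73 Å (bond order 0.40), S9-H9 measures 1.52 Å (0.57).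

Where does the transition state lie? The transition state is reached at 63% of the stretch of the path in which the bonds change. Judged by how far the bond changes have come, the transition state is late. The path runs in one stage.

How high does the transition state stand? In the calculation the climb comes out as a 15.6 kcal/mol barrier at B3LYP-D3(BJ)/def2-SVP in the gas phase, in electronic energy, above the minimum at the reactant end of the path. Right beside it stands a 19.6 kcal/mol barrier at ωB97M-V/def2-TZVP//B3LYP-D3(BJ)/def2-SVP in the gas phase, in electronic energy, above the minimum at the reactant end of the path.

We go back to H9, S9 and Si6. Where do Si6-H9 and S9-H9 stand near the end of that stretch? 95% of the way along the stretch of the path in which the bonds change, the electronic energy at B3LYP-D3(BJ)/def2-SVP in the gas phase lies 10.0 kcal/mol above the minimum at the reactant end of the path; Si6-H9 measures 1.51 Å (bond order 0.85), S9-H9 measures 2.00 Å (0.12). The point at 95% of that stretch is not the path's end: its energy stands 53.9 kcal/mol above the minimum at the product end of the path. For the step as drawn, the calculation gives a -43.9 kcal/mol reaction energy at B3LYP-D3(BJ)/def2-SVP in the gas phase, in electronic energy, between the minima at the two ends of the path.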